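In `CO[c:6]1[cH:3][cH:8]oc(=O)[cH:4]1.C[C:9]#[CH:1]>>CO[C:6]1=[CH:3][C@H:8]2OC(=O)[C@@H:4]1[CH:1]=[C:9]2C` two bonds have to be made: C4-C1 forms and C8-C9 forms. As drawn, from left to right, this step is a Diels-Alder reaction of a 2-pyrone with an alkyne. The pyrone is a six-membered ring with one ring oxygen. That oxygen is bonded to C8 and to the carbonyl carbon, and the carbonyl carbon is bonded to C4. C6 stands between C4 and C3 and carries a methoxy group, while C3, C4 and C8 each carry one hydrogen. The alkyne is propyne: C1 is its end carbon with one hydrogen, and C9 carries the methyl group. The carbon next to the carbonyl carbon thus meets the hydrogen-bearing end of the alkyne, and the carbon next to the ring oxygen meets the methyl-bearing carbon. Drawn with localised bonds, the pyrone has its double bonds at C4-C6 and C3-C8. Each of these drops to a single bond, and C6-C3 rises to a double bond. C1-C9, a triple bond in the alkyne, is a double bond in the product. There C4 and C8 are bridgeheads joined by three two-atom bridges: the ring oxygen with the carbonyl carbon, C3 with C6, and C1 with C9. Each barrier stands above the separated molecules; the geometries are those optimised in the gas phase, and a solvent model enters by single-point energies on them; all barriers rest on electronic energies from B3LYP-D3(BJ)/def2-SVP. The barrier of this step is 25.1 kcal/mol in the gas phase, 26.3 kcal/mol in a conductor-like polarizable continuum model of acetonitrile; that makes a shift of +1.2 kcal/mol. Taking the 389 counted steps of the class together, this change of medium moves the barrier by +1.3 kcal/mol in the median; +0.4 kcal/mol to +2.2 kcal/mol covers eight of ten steps; this step belongs to those counted and lies within that span. With a further step of the class in view, its barrier in the gas phase plus 1.3 kcal/mol stands for the one in the conductor-like model of acetonitrile, the margin being 0.9 kcal/mol, the farthest that the span runs from its median; that margin is on the change of medium alone; more than half of the median shift is margin here (0.9 kcal/mol of 1.3 kcal/mol): the direction carries to a further step, the size much less so. Taking this step as the case, 25.1 kcal/mol plus 1.3 kcal/mol is 26.4 kcal/mol; the barrier computed in the conductor-like model of acetonitrile is 26.3 kcal/mol; the two lie 0.1 kcal/mol apart, inside the margin; the barrier in the gas phase, left as it is, lies 1.2 kcal/mol from the value computed in the conductor-like model of acetonitrile.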